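`CC(=O)/[CH:6]=[N+:7](/C)[O-:2].C[C:3]#[C:5]C=O`

Two bonds have to be made here: C6-C5 forms and O2-C3 forms. The partners are `CC(=O)/[CH:6]=[N+:7](/C)[O-:2]`, which carries an acetyl group on C6 and a methyl group on N7, and the alkyne `C[C:3]#[C:5]C=O`, with a methyl group on C3 and an aldehyde group on C5. In the drawn structures C6-N7 drops to a single bond. The alkyne bond C5-C3 is drawn as a double bond in the product `CC(=O)[C@@H:6]1[N:7](C)[O:2][C:3](C)=[C:5]1C=O`. C6, N7 and O2 are joined in a row and C3 is joined to C5, so the two new bonds close a ring. The product ring as drawn has five members, and the formal charges on N7 and O2 of the starting material are gone in it. At the saddle point the reacting atoms form a ring of five atoms.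

What a synthetic chemist wants from a calculation like this is plain. How high is the climb from the two free molecules to that saddle point? How much energy comes back on the way to the product? And how does the number depend on the level named beside it? The saddle point and the minima on both sides were optimised at B3LYP-D3(BJ)/def2-SVP; each other level is a single point on those geometries.

A word on conventions: energies are given in electronic energy at B3LYP-D3(BJ)/def2-SVP in the gas phase, unless something else is named, and a barrier is counted from the separated molecules. With that settled, the calculation finds a barrier in electronic energy above the separated molecules at B3LYP-D3(BJ)/def2-SVP in the gas phase that comes to 5.3 kcal/mol. For the way through to the ring product it has a reaction energy of -55.4 kcal/mol in electronic energy between the separate, relaxed molecules of the two sides at B3LYP-D3(BJ)/def2-SVP in the gas phase.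

Next, the same name with the dispersion term left off. There the step has a barrier in electronic energy above the separated molecules at B3LYP/def2-SVP//B3LYP-D3(BJ)/def2-SVP in the gas phase that comes to 14.3 kcal/mol. The ring closure then comes with a reaction energy of -47.2 kcal/mol in electronic energy between the separate, relaxed molecules of the two sides at B3LYP/def2-SVP//B3LYP-D3(BJ)/def2-SVP in the gas phase. On the part played by that term, at B3LYP-D3(BJ)/def2-SVP, in electronic energy, the D3(BJ) dispersion term lowers the barrier, counted from the separated molecules, by 8.9 kcal/mol.

The remaining level in the set keeps the dispersion term and the basis set under another name. Computed there, the step shows a barrier in electronic energy above the separated molecules at PBE0-D3(BJ)/def2-SVP//B3LYP-D3(BJ)/def2-SVP in the gas phase that comes to 3.8 kcal/mol. The product side comes with a reaction energy of -62.6 kcal/mol in electronic energy between the separate, relaxed molecules of the two sides at PBE0-D3(BJ)/def2-SVP//B3LYP-D3(BJ)/def2-SVP in the gas phase. Set against the geometry's own level, going from B3LYP-D3(BJ)/def2-SVP to PBE0-D3(BJ)/def2-SVP//B3LYP-D3(BJ)/def2-SVP, in electronic energy in the gas phase, lowers the barrier, counted from the separated molecules, by 1.5 kcal/mol.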